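The question: for the step `N=[C:4]=[NH:5].C[C:6](=[O:3])[OH:7]>>C[C:6]([O:3][C:4](=N)[NH2:5])=[O:7]`, how far along its path does the saddle point lie, how does that go with the reaction energy, and does this step go with its class?

The bonds N5-H7 and C4-O3 have to be made, and O7-H7 has to be broken. The step drawn here, read from left to right, is an addition of a carboxylic acid to a carbodiimide over a ring of six, giving the O-acylisourea.

The carbodiimide is `N=[C:4]=[NH:5]`. Its central carbon, C4, has a double bond to a nitrogen on either side. One of these nitrogens is N5, which carries one hydrogen; the other has no label and also carries one hydrogen. C4 itself carries no hydrogen and no carbon group, and its only neighbours are these two nitrogens.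

The acid is `C[C:6](=[O:3])[OH:7]`, acetic acid. Its carboxyl carbon, C6, bears a methyl group, a double bond to O3 and a single bond to O7, and O7 carries H7. Of the reacting atoms, C6 is the only one with a carbon group on it. Neither nitrogen of the carbodiimide bears a carbon group.

Now the changes, read off the drawing. H7 passes from O7 to N5: O7-H7 breaks and N5-H7 forms. The carbonyl oxygen of the acid, O3, joins the central carbon: C4-O3 forms. Two bonds form and one breaks in the same step, and three further bonds change with them. On the acid side, C6-O7 rises to a double bond and O3-C6 drops to a single bond, so the two oxygens trade roles. O3 starts as the carbonyl oxygen and ends as the bridge between C6 and C4, while O7 starts as the hydroxyl oxygen and ends as the carbonyl oxygen. On the carbodiimide side, N5-C4 drops to a single bond, and N5 ends as an amino group with two hydrogens, the former H7 and the one it brought.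

The product is `C[C:6](=[O:7])[O:3][C:4](=N)[NH2:5]`. In it, C4 bears O3, the amino group N5 and the unlabelled nitrogen, which keeps its double bond to C4 as an imine group. C6 keeps its methyl group and now forms an acetyl group on O3.

How far have these bonds come at the saddle point?

Counted from the complex of the two partners, the energies are electronic, at B3LYP-D3(BJ)/def2-SVP in the gas phase; how far a bond has come is measured by the share made of its change in Wiberg bond order from end to end of the path. This step's barrier is 17.0 kcal/mol and its reaction energy -7.5 kcal/mol. The saddle point in numbers: N5-H7 1.25 Å (bond order 0.47), C4-O3 1.96 Å (bond order 0.32) and O7-H7 1.22 Å (bond order 0.41). At the saddle point the three forming and breaking bonds have come 44% of their way on the mean; its class, 47 steps computed alike, has a median of 48%, with eight of ten from 43% to 51%: this step lies at the lower edge of that span, within a point of its end. Of these steps the half with a reaction energy of -5.9 kcal/mol or under has its saddle points at a median of 47%, the other half at 50%: in this class the bonds have come less far at the saddle points of the more downhill steps; this step is of the more downhill half. Taken class by class, 167 classes computed alike: the classes' saddle points lie at a median of 26% in the third with the most downhill median reaction energies (-107.9 kcal/mol to -35.0 kcal/mol), 39% in the middle third, 51% in the third at the uphill end (-7.8 kcal/mol to +38.4 kcal/mol); this step's class, at -5.9 kcal/mol, belongs to the last third; for related steps textbooks know this direction, the more downhill the earlier the saddle point, as the Hammond postulate. In this step's class the bonds have come within 5 points of the class's median in eight of ten or more of the steps: so much to allow for on a next step of the class; less far the more downhill that next step is.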